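Start with the bonds that have to be made and broken, and read them off the labelled reaction: `C[B:2](C)[C@H:9]1[CH:6]=[CH:3][CH:1]=[C:5]1c1ccc(C#N)cc1>>C[B:2](C)[C@@H:6]1[CH:9]=[C:5](c2ccc(C#N)cc2)[CH:1]=[CH:3]1`. The step drawn here, read from left to right, is a [1,5]-sigmatropic shift of a boryl group around a cyclopentadiene ring.

B2-C6 forms and B2-C9 breaks. These are the two bonds to boron that change. B2 bears two methyl groups on both sides of the arrow, and it has three carbon neighbours in both structures.

The reactant is built on a five-membered carbon ring. C9 is its one saturated ring carbon, and it bears B2, one hydrogen and the two ring neighbours C6 and C5. The two double bonds of the ring are C6-C3 and C1-C5, and the single bond C3-C1 joins them. C6, C3 and C1 each carry one hydrogen. C5 carries no hydrogen: it bears a para-cyanophenyl group, and no bond of that group changes.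

The ring bonds change in the same step as the bonds to boron. C9-C5 rises to a double bond and C3-C1 rises to a double bond, while C6-C3 drops to a single bond and C1-C5 drops to a single bond. C6 and C9 are ring neighbours, so boron ends one ring position along from where it started.

In the product, C6 is the saturated ring carbon, and it bears B2 and one hydrogen. C9 keeps its hydrogen and now stands between C6 and the aryl-bearing C5, whereas in the reactant the carbon bearing boron was the direct neighbour of C5.

Both barriers are electronic energies in the gas phase, counted from the reactant at its lowest located minimum, on geometries from B3LYP-D3(BJ)/def2-SVP. This step's barrier reads 5.3 kcal/mol at B3LYP-D3(BJ)/def2-SVP and 4.1 kcal/mol at ωB97M-V/def2-TZVP, a move by -1.2 kcal/mol. Of its class 44 steps are computed alike: for them that move has a median of -1.2 kcal/mol, and eight of ten lie between -2.3 kcal/mol and -0.5 kcal/mol: this step lies inside that span. What to allow for on a next step of this class computed alike: 1.1 kcal/mol around the barrier at B3LYP-D3(BJ)/def2-SVP with the class's median added, as in eight of ten or more of these steps. On this step itself 5.3 kcal/mol with the median added gives 4.1 kcal/mol, 0.0 kcal/mol from the 4.1 kcal/mol at ωB97M-V/def2-TZVP: within that allowance; without the median added the miss is 1.2 kcal/mol; this step is one of the 44 steps counted.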